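The forecaster could see the drawing and nothing behind it: the structures, the bonds that change, the level and the medium, and no number from the calculation. This is the step it had in front of it: `O=[C:3]1[CH:1]=[C:9](C2CC2)[C@H:6]1F>>O=[C:3]=[CH:1]/[C:9](C1CC1)=[CH:6]/F`. As drawn, from left to right, this step is an electrocyclic ring opening of a cyclobutenone to a vinylketene.

Read the left side as you would read any drawing. The reactant is a four-membered ring. Its atoms are the carbonyl carbon C3, the alkene carbons C1 and C9, and the saturated carbon C6. C6 carries fluorine and C9 carries the cyclopropyl group. On the list of changes, C3-C6 is the one bond that breaks. On the right side, C3 is the central carbon of a ketene: C3-C1 rises to a double bond, C1-C9 drops to a single bond and C9-C6 rises to a double bond. The rest of the drawing stays put, with the oxygen still on C3 and the cyclopropyl group still on C9.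

From these structures the forecaster reasoned that the electrons would flow around the ring as C3-C6 lengthened. It reasoned that the fluorine on C6 would rotate outward as the ring opened. It thought that an inward turn would set the filled lone pairs of fluorine against the developing pi system and the breaking bond. The forecaster thought an outward-turning fluorine would lower the barrier relative to the same ring without it. It judged the cyclopropyl group on C9 too remote from the breaking bond to matter much. The forecaster concluded that the climb should sit somewhat under that of a plain cyclobutenone. The forecaster expected the opening to be close to thermoneutral or slightly exothermic, with the ring gone and a cumulated ketene formed. The forecaster inferred that the transition state would sit near the middle of the path and be central. It expected the sigma bond to be partly broken and the new pi bonds partly formed at that point.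

What a chemist wants to know is how high the climb is. Barriers are counted from the minimum at the reactant end of the path; unless something else is named they are given in electronic energy with zero-point energy, in the gas phase, at ωB97M-V/def2-TZVP//B3LYP-D3(BJ)/def2-SVP. For this ring opening the calculation gives a 23.5 kcal/mol barrier in electronic energy with zero-point energy above the minimum at the reactant end of the path at ωB97M-V/def2-TZVP//B3LYP-D3(BJ)/def2-SVP in the gas phase. The blind forecast of 24.0 kcal/mol for the barrier in electronic energy with zero-point energy above the minimum at the reactant end of the path at ωB97M-V/def2-TZVP//B3LYP-D3(BJ)/def2-SVP in the gas phase lies 0.5 kcal/mol over the calculated value and counts as a hit. For the step as a whole, the calculation has a 0.7 kcal/mol reaction energy in electronic energy with zero-point energy between the minima at the two ends of the path at ωB97M-V/def2-TZVP//B3LYP-D3(BJ)/def2-SVP in the gas phase.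

Next comes the saddle point itself, which carries a single imaginary frequency of 533i cm-1. The optimised structures have a C3-C6 distance of 1.57 Å at the reactant end of the path and a C3-C6 distance of 2.09 Å at the transition state. The forecast of 2.12 Å for C3-C6 is 0.03 Å longer than the calculated value and counts as a hit.

How far have the bonds come by then? The bond orders are of Wiberg's kind, in the IAO basis and the charges are IAO charges, at B3LYP-D3(BJ)/def2-SVP. The two carbons of the breaking bond are C3 and C6. C3 carries 0.35 e on C3 at the reactant end of the path and 0.37 e on C3 at the transition state. C6 carries 0.13 e on C6 at the reactant end of the path and 0.05 e on C6 at the transition state. The breaking bond is C3-C6 with a bond order of 0.41. Beside it stand C3-C1 with a bond order of 1.36, C9-C6 with a bond order of 1.29 and C1-C9 with a bond order of 1.34. C3-C6 stands at 56% of its change in bond order. Along the path the bonds change in one stage. On where the saddle point sits, the blind forecast that the transition state would be central holds: the saddle point is central.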